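`CC(=O)O[c:13]1[cH:4][cH:6][c:3]([O:8][CH2:11][CH:9]=[CH2:12])[cH:2][cH:1]1>>CC(=O)O[C:13]1=[CH:4][C@H:6]([CH2:12][CH:9]=[CH2:11])[C:3](=[O:8])[CH:2]=[CH:1]1`

`CS(=O)(=O)[c:13]1[cH:4][cH:6][c:3]([O:8][CH2:11][CH:9]=[CH2:12])[cH:2][cH:1]1>>CS(=O)(=O)[C:13]1=[CH:4][C@H:6]([CH2:12][CH:9]=[CH2:11])[C:3](=[O:8])[CH:2]=[CH:1]1`

As drawn, from left to right, either reaction is a Claisen-type [3,3]-sigmatropic rearrangement of an allyl vinyl or allyl aryl ether, sulfide or amine.

One group separates these two drawings: C13 carries an acetoxy group in the acetoxy member and a methylsulfonyl group in the methylsulfonyl member. The rest of each molecule is the same, a benzene ring with an allyl ether on C3, the ring carbon opposite C13. O8 links C3 to the chain C11, C9, C12, and C9-C12 is the double bond at the end of that chain. In both reactions C6-C12 forms and O8-C11 breaks. C6 is a ring carbon next to C3, and it takes the far end of the allyl chain. C11-C9 rises to a double bond and C9-C12 drops to a single bond. C3-O8 rises to a double bond, giving a ketone at C3. In the ring, C6-C3, C2-C3, C6-C4 and C13-C1 each drop to a single bond, and C4-C13 and C1-C2 rise to double bonds. The changed group stands on C13, which neither forms nor breaks a bond. The ring neighbours of C13 are C4 and C1, and neither of these forms or breaks a bond; C4 stands between C13 and C6. Each product is a cyclohexadienone with the allyl group and one hydrogen on C6, and its own group still on C13.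

The numbers compared are electronic energies in the gas phase; at 1.0 kcal/mol or less a gap counts as too close to call; a barrier means, for both members, the height above the reactant at its lowest located minimum; one set of geometries, from B3LYP-D3(BJ)/def2-SVP, serves both levels. The barriers at M06-2X/def2-TZVP are 40.1 kcal/mol for the acetoxy member and 42.1 kcal/mol for the methylsulfonyl member; the acetoxy member's is the lower by 2.0 kcal/mol. The acetoxy member's barrier stands at 38.7 kcal/mol and the methylsulfonyl member's at 40.7 kcal/mol at ωB97M-V/def2-TZVP: the acetoxy member has the lower barrier, by 2.0 kcal/mol. From M06-2X/def2-TZVP to ωB97M-V/def2-TZVP the acetoxy member's barrier moves by -1.4 kcal/mol and the methylsulfonyl member's by -1.4 kcal/mol: taken as the methylsulfonyl member's barrier less the acetoxy member's, the gap is +2.0 kcal/mol before the change and after, the same to the tenth. Over 1,459 counted pairs, made of 1,490 reactions of this class, barriers move by 1.2 kcal/mol in the median, gaps by 0.2 kcal/mol, each taken without its sign; in eight of ten pairs the gap moves by 0.4 kcal/mol at most; where the gap is called at M06-2X/def2-TZVP, in 820 pairs, the order holds at ωB97M-V/def2-TZVP in 753, turns in none and is too close to call in 67; this pair is among those counted. For a further pair of this class, the gap at ωB97M-V/def2-TZVP is usually found within 0.4 kcal/mol of the gap at M06-2X/def2-TZVP; a single barrier is another matter: its median move, 1.2 kcal/mol, is at least twice the gap's, 0.2 kcal/mol; these numbers leave aside how near either level comes to the truth. Here the gap moves by 0.0 kcal/mol, which is within the allowance of 0.4 kcal/mol; and the order stands: the lower barrier is the acetoxy member's at M06-2X/def2-TZVP and at ωB97M-V/def2-TZVP.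

How often such an estimate holds was counted on some computed cases of the class; for further cases it may hold less often.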